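The drawing sets a terminal alkyne on a sugar ring against an organic azide: `C(O)[C@H]1O[C@@H](n2ccc([nH]c2=O)=O)[C@@H]([C@@H]1[C:4]#[CH:1])O.C1(CCCCC1)[N:9]=[N+:8]=[N-:3]>>O[C@@H]1[C@H]([c:4]2[cH:1][n:3][n:8][n:9]2C2CCCCC2)[C@H](O[C@H]1n1ccc([nH]c1=O)=O)CO`. C1 bears only hydrogen, and C4 is joined to a ring carbon of the sugar. In the azide, N9 bears the cyclohexyl ring, N8 is the central nitrogen and N3 is the terminal one. Two bonds form, C1-N3 and C4-N9. The product carries a five-membered triazole ring in place of the alkyne. In kind, the step is a cycloaddition of an azide to a terminal alkyne that gives the 1,5-triazole.

What barrier would one expect from these structures? The forecaster was shown the drawings, the changing bonds, the method and the questions, but no number. The forecaster reasoned that conjugation would give the alkyne no activation. It judged that the sugar ring would exert only a mild inductive pull on C4. The forecaster argued that the azide would have to bend and the alkyne distort from linearity before much bonding was repaid. The cyclohexyl group on N9 would also have to approach the ring carbon that bears the alkyne, and the forecaster assumed that this would add some cost. The forecaster thought that this cost would stay small at long forming bonds. The forecaster inferred a barrier like that of a simple alkyl acetylene and azide pair, with that small cost on top.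

And the two forming bonds? The forecaster expected them to be unequal at the transition state. It expected C1-N3 to be the shorter of the two, with C1 bearing only hydrogen. It expected C4-N9 to be the longer one, held back by the two large groups that meet there.

What is the barrier, then? The scale is gas-phase electronic energy, from the two partners' complex. OrbMol v2 (a neural network potential) yielded the coordinates and energies. The potential was trained to match ωB97M-V/def2-TZVPD. Energies and geometries both carry a correction from a small network trained on like steps at the potential's target DFT level. The step comes out with a 27.5 kcal/mol barrier. The blind guess of 25.0 kcal/mol for the barrier came out 2.5 kcal/mol too low. The barrier starts from one conformer and arrangement of the partners, and a lower one may exist.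

What energy separates the two sides of the drawing? Here the computation gives a -66.4 kcal/mol reaction energy, between the two end minima.

How far have the alkyne and azide bonds changed at the saddle point? GFN2-xTB provided the Wiberg bond orders and the charges. Here one finds C1-C4 with a bond order of 2.57 in the transition state, N9-N8 with a bond order of 1.47 and N8-N3 with a bond order of 2.07. The new bonds appear in the same structure as C1-N3 with a bond order of 0.29 and C4-N9 with a bond order of 0.26.

What are the distances across the forming ring? For scale, the optimised product has C1-N3 of length 1.35 Å in the path's last minimum and C4-N9 at 1.35 Å in the path's last minimum. The saddle point itself shows C1-N3 of length 2.12 Å at the transition state. The guess of 2.06 Å for C1-N3 turned out 0.06 Å too short. Its partner bond is C4-N9 at 2.13 Å in the transition state. The forecast of 2.26 Å for C4-N9 turned out 0.13 Å too long.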